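Student: What has to happen at the atoms of `COC(=O)C[CH-:6][N+:8](C)(C)[CH2:2][CH3:5]>>[CH2:5]=[CH2:2].COC(=O)C[CH2:6][N:8](C)C`, and how high is the barrier of this step?

Tutor: H5-C6 has to form, and H5-C5 and C2-N8 have to break. As drawn, from left to right, this step is an alpha',beta elimination of a free ammonium ylide over five centres, the ylide carbon taking the beta hydrogen, giving an alkene and a tertiary amine. The reactant, `[CH3:5][CH2:2][N+:8](C)(C)[CH-:6]CC(=O)OC`, is one molecule that carries two formal charges: N8 is positive, and C6, bonded to it, is negative. N8 bears four carbons: two methyl groups, C6 and C2. C6 bears one hydrogen and a methylene group, and that methylene links it to the methyl ester group. C2 and C5 make up the ethyl group on N8: C2 is the methylene end, joined to N8, and C5 is the methyl end, which holds H5 and two other hydrogens. C6 and C5 are linked through N8 and C2. On the product side stand two molecules, and neither carries a formal charge. C5-C2 rises to a double bond in ethene, `[CH2:5]=[CH2:2]`. H5-C6 is the new bond in the tertiary amine `COC(=O)C[CH2:6][N:8](C)C`, where C6 is a neutral methylene carbon with two hydrogens and N8 is a neutral nitrogen bearing C6 and two methyl groups.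

B3LYP-D3(BJ)/def2-SVP for energies, geometries and harmonic frequencies alike, an ideal gas at 298.15 K and 1 atm; in this class one molecule passes through the saddle point, and barriers count from the reactant at its lowest located minimum. The Gibbs free energy of activation is the electronic barrier plus the changes in zero-point energy and thermal enthalpy, plus the entropy term, which is minus the temperature times the change in entropy. For this step the calculation gives 9.2 kcal/mol in electronic energy and 6.5 kcal/mol in free energy: its correction is -2.7 kcal/mol. The entropy term alone comes to -0.1 kcal/mol: a single molecule keeps its translation and nearly all its rotation on the way to the saddle point. Four in five of 35 counted steps of the class show a correction from -4.2 kcal/mol to -1.5 kcal/mol, median -2.9 kcal/mol; this step's correction lies inside that range. Take 2.9 kcal/mol off a further step's electronic barrier to estimate its barrier in free energy; of the class's counted steps at least four in five lay within the margin, 1.4 kcal/mol. The rule's answer for this step is 6.3 kcal/mol, the calculated barrier 6.5 kcal/mol; they part by 0.2 kcal/mol: inside the margin.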